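Three amino groups, a carbonyl group and a vinyl group sit on or next to the reacting atoms of the step drawn as `C=[CH:7][C:5](=[O:4])[C:1](N)=[C:8](N)N>>C=[CH:7][C:8](N)(N)[C:1](N)=[C:5]=[O:4]`. A carbon-carbon bond forms, a carbon-carbon bond breaks, a carbon-carbon single bond becomes a double bond and a carbon-carbon double bond becomes a single bond: this step and the other members of its class, steps that start from one molecule, taken from two public data sets and computed anew, share this pattern of bonds. Membership goes by the changing bonds and by which of them share an atom, not by what else the molecule bears; the largest member has 10 non-hydrogen atoms. The reactant is a ketone: C5 carries the doubly bonded O4, the inner carbon C7 of the vinyl group, and C1. C1 bears one amino group and a double bond to C8, and C8 bears the other two amino groups. C7 carries one hydrogen and a double bond to the terminal methylene carbon. C5-C7 breaks and C8-C7 forms. In the same step C5-C1 rises to a double bond and C1-C8 drops to a single bond. At the saddle point C1, C5, C7 and C8 form a ring of four atoms, and O4 lies outside it. The product `C=[CH:7][C:8](N)(N)[C:1](N)=[C:5]=[O:4]` is a ketene: C5 is bonded to C1 and O4 alone, by two double bonds. C1 bears one amino group beside that double bond and a single bond to C8. C8 is a saturated carbon bearing two amino groups, C1 and C7, the vinyl group being attached there through the new bond. In this class one molecule passes through the saddle point; its barriers here are measured from the minimum at the reactant end of the path, at B3LYP-D3(BJ)/def2-SVP, gas phase, on that level's own geometries and harmonic frequencies. The energy that vibrations keep at absolute zero, the zero-point energy, differs between starting point and saddle point: that difference is added to the electronic barrier. -3.1 kcal/mol: that is the correction of this step, whose barrier is 67.5 kcal/mol in electronic energy and 64.4 kcal/mol with zero-point energy. The class is counted over 812 steps: their median correction is -2.6 kcal/mol, and four in five of them fall between -3.5 kcal/mol and -1.4 kcal/mol; the step told here lies inside that range. A margin of 1.2 kcal/mol around the electronic barrier less 2.6 kcal/mol took in at least four in five of these steps: keep it for a further step. On this step the rule predicts 64.9 kcal/mol, the calculation finds 64.4 kcal/mol, 0.5 kcal/mol away, inside the margin.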